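`Br/[CH:3]=[CH:4]/[CH:8]=[CH2:9].O=C1C=C(Cl)C(=O)[CH:6]=[CH:7]1`

Two carbon-carbon bonds have to be made in this step, and none is broken outright. C9-C7 forms between the methylene end of the diene `Br/[CH:3]=[CH:4]/[CH:8]=[CH2:9]` and one ring carbon of the quinone `O=C1C=C(Cl)C(=O)[CH:6]=[CH:7]1`. C3-C6 forms between the bromine-bearing carbon and the neighbouring ring carbon. Within the diene, C9-C8 drops to a single bond, C4-C3 drops to a single bond, and C8-C4 rises to a double bond. In the quinone, C7-C6 drops to a single bond. The chlorine sits on the other carbon-carbon double bond of the quinone, which takes no part in the bond changes. The product `O=C1C=C(Cl)C(=O)[C@@H:6]2[C@@H:3](Br)[CH:4]=[CH:8][CH2:9][C@H:7]12` holds a new six-membered carbocycle joined to the old one along C6 and C7.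

At the saddle point the reacting atoms form a ring of six atoms, and the arrangement located is the exo one. The saddle point and the minima on both sides were optimised at B3LYP-D3(BJ)/def2-SVP in the gas phase; every other level enters as a single point on those geometries.

What this case can show is limited to one matter. How high is the barrier at the level of the geometries, and what does each of the other levels give for the same stationary points? As to convention, barriers are counted from the separated molecules; unless something else is named they are given in electronic energy, in the gas phase, at B3LYP-D3(BJ)/def2-SVP. For the climb to this exo saddle point, on the geometries optimised at B3LYP-D3(BJ)/def2-SVP, the saddle point's and those of the minima on both sides, the barrier in electronic energy above the separated molecules in the gas phase comes to 9.8 kcal/mol at B3LYP-D3(BJ)/def2-SVP, 13.4 kcal/mol at M06-2X/6-31G(d) and 16.4 kcal/mol at M06-2X/def2-TZVP.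

The reaction energies are a separate matter. The calculation at the level of the geometries yields a reaction energy of -44.9 kcal/mol in electronic energy between the separate, relaxed molecules of the two sides at B3LYP-D3(BJ)/def2-SVP in the gas phase. The first single-point level returns a reaction energy of -49.7 kcal/mol in electronic energy between the separate, relaxed molecules of the two sides at M06-2X/6-31G(d)//B3LYP-D3(BJ)/def2-SVP in the gas phase. With the second single-point level comes a reaction energy of -43.3 kcal/mol in electronic energy between the separate, relaxed molecules of the two sides at M06-2X/def2-TZVP//B3LYP-D3(BJ)/def2-SVP in the gas phase.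

There remain the shifts of the barrier against the level of the geometries, taken in the same order. In the computed values, going from B3LYP-D3(BJ)/def2-SVP to M06-2X/6-31G(d)//B3LYP-D3(BJ)/def2-SVP, in electronic energy in the gas phase, raises the barrier, counted from the separated molecules, by 3.6 kcal/mol. Likewise, going from B3LYP-D3(BJ)/def2-SVP to M06-2X/def2-TZVP//B3LYP-D3(BJ)/def2-SVP, in electronic energy in the gas phase, raises the barrier, counted from the separated molecules, by 6.6 kcal/mol.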